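How far have the two new bonds come at the transition state of this addition, and how high is the barrier that leads to it?

The reaction as drawn is `O=C(C(F)(F)F)[C:7]#[N+:1][S-:8].C[C:6](C)=[N:3]C1CC1>>C[C:6]1(C)[C:7](C(=O)C(F)(F)F)=[N:1][S:8][N:3]1C1CC1`. The step drawn here, read from left to right, is a 1,3-dipolar cycloaddition of a nitrile sulfide to an imine. This way round is one of two ways in which these two partners could add; calculation alone does not settle which way such partners take in an experiment. Partner A is `O=C([C:7]#[N+:1][S-:8])C(F)(F)F`, which bears N1, C7 and S8, and partner B is `C[C:6](C)=[N:3]C1CC1`, which bears N3 and C6.

The answer starts from the structures. In partner A, N1 stands between C7 and S8, with a triple bond C7-N1, a formal positive charge on N1 and a formal negative charge on S8. C7 also bears a carbonyl group, whose carbon carries a trifluoromethyl group. In partner B, C6 bears two methyl groups and is double-bonded to N3, and N3 bears a cyclopropyl ring. Two bonds form, C7-C6 and S8-N3, and the drawing shows none that breaks. C6-N3 drops to a single bond, and C7-N1 stands as a double bond in the product. The product holds a five-membered ring made of two carbons, two nitrogens and one sulfur.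

Do these changes run in one stage or in two? Along the path the bonds change in one stage.

How long are the forming bonds at the saddle point? The optimised structure has C7-C6 at 2.13 Å and S8-N3 at 2.62 Å at the transition state. The product has a C7-C6 distance of 1.55 Å at the product end of the path and an S8-N3 distance of 1.75 Å.

What bond orders go with those distances? Charges are IAO charges and bond orders are Wiberg bond orders in the IAO basis, at B3LYP-D3(BJ)/def2-SVP. The bond order of C7-C6 at the transition state, 0.34, is larger than that of S8-N3, 0.25. The multiple bonds of the two partners stand at a C7-N1 bond order of 1.95 at the transition state and a C6-N3 bond order of 1.52.

Where between reactants and product does this point lie? C7-C6 stands at 36% of its change in bond order, and S8-N3 stands at 27% of its change in bond order. The two forming bonds have made 32% of their change in bond order on average, and this is an early transition state.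

Which partner gives electrons on the way there? Partner B has given up 0.03 e of charge at the transition state, and partner A has taken up 0.03 e of charge at the transition state.

How high is the barrier? Unless something else is named, barriers are counted from the separated molecules and given in electronic energy, in the gas phase, at ωB97M-V/def2-TZVP//B3LYP-D3(BJ)/def2-SVP. The calculation gives a barrier of 14.4 kcal/mol at ωB97M-V/def2-TZVP//B3LYP-D3(BJ)/def2-SVP in the gas phase, in electronic energy, above the separated molecules.

What does it cost to bend each partner into its shape at the saddle point? The electronic distortion energy of partner A at B3LYP-D3(BJ)/def2-SVP in the gas phase, 20.2 kcal/mol, is larger than that of partner B, 10.5 kcal/mol. Against this cost stands an electronic interaction energy of -21.5 kcal/mol between the two distorted partners at the transition state at B3LYP-D3(BJ)/def2-SVP in the gas phase.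

Where does the step end? It ends at the product with a -44.2 kcal/mol reaction energy at ωB97M-V/def2-TZVP//B3LYP-D3(BJ)/def2-SVP in the gas phase, in electronic energy, between the separate, relaxed molecules of the two sides.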